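Which groups sit on the reacting atoms? The labelled reaction is `CO[C:7]1=[CH:9][C@H:3](c2ccncc2)[C:1]1=O>>CO[C:7](/[CH:9]=[CH:3]/c1ccncc1)=[C:1]=O`. C1 carries the carbonyl oxygen and stands next to C7, which carries the methoxy group. C3, the other neighbour of C1, carries one hydrogen and a six-membered ring with one nitrogen, joined through the carbon opposite that nitrogen. C9 lies between C7 and C3 and carries one hydrogen.

What does the reactant look like as a whole? It is a cyclobutenone: a four-membered ring of carbon atoms with a ketone and one double bond. Going round, the ring runs C1, C7, C9, C3 and back to C1. The double bond is C7-C9, so the methoxy group stands on an alkene carbon, and C1 is a carbonyl carbon flanked by that alkene carbon and by C3. C3 is the one saturated ring carbon, and it is a stereocentre as drawn.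

Which bonds have to change to reach the structure on the right of the arrow? C1-C3 breaks, and the ring opens there. C1-C7 rises to a double bond. C9-C3 rises to a double bond. C7-C9 drops to a single bond. The bonds to the methoxy group and to the nitrogen-bearing ring stay as drawn.

What is left once the ring is open? An open chain: C1 has double bonds to its oxygen and to C7, which makes a ketene, and C7 still bears the methoxy group. A single bond joins C7 to C9. C9 and C3 are the two carbons of an alkene drawn trans, with C7 on one end and the nitrogen-bearing ring on the other. The stereocentre at C3 is gone in the product.

How high is the barrier to this ring opening?

Each number in a solvent rests on single points at the gas-phase geometries, in electronic energy at B3LYP-D3(BJ)/def2-SVP, and is set against the gas phase; the barrier is counted from the minimum at the reactant end of the path; up to 0.5 kcal/mol counts as about the same. The calculation finds a barrier of 23.6 kcal/mol in the gas phase.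

In the conductor-like model acetonitrile raises the barrier by 0.6 kcal/mol and toluene raises it by 0.4 kcal/mol: the second counts as about the same as in the gas phase. In SMD acetonitrile raises the barrier by 0.9 kcal/mol and toluene raises it by 0.7 kcal/mol. The conductor-like model and SMD lie within 0.5 kcal/mol of each other in the barrier, for each solvent.

The charges are IAO charges. The labelled atoms are, as drawn, the carbonyl carbon C1, the methoxy-bearing carbon C7, the ring carbon C9 with its hydrogen and the ring carbon C3 with its nitrogen-bearing ring; at them C1-C3 breaks, C1-C7 and C9-C3 rise to double bonds, and C7-C9 drops to a single bond. At the transition state the labelled atoms bear about as much charge, signs aside, as at the reactant end of the path. In every 100 steps computed alike whose labelled atoms bear about as much charge, signs aside, at the transition state, acetonitrile in the conductor-like model lowers the barrier in 51, raises it in 16 and leaves it about the same in 33: this step belongs to the 16 with the higher barrier; in SMD acetonitrile raises this step's barrier.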